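Bonds to account for in `O=c1o[cH:7][cH:6][cH:9][c:1]1C(F)(F)F.CO[C:2]#[C:3]C>>CO[C:2]1=[C:3](C)[C@:1]2(C(F)(F)F)C(=O)O[C@H:7]1[CH:6]=[CH:9]2`: C1-C3 and C7-C2 form, no bond breaks outright, and C9-C6, C1-C9, C6-C7 and C3-C2 change order.

The step drawn here, read from left to right, is a Diels-Alder reaction of a 2-pyrone with an alkyne.

The pyrone is `O=c1o[cH:7][cH:6][cH:9][c:1]1C(F)(F)F`, a six-membered ring. Going round from the carbonyl carbon: C1, then C9, C6 and C7, then the ring oxygen, which closes back onto the carbonyl carbon. C1 carries the trifluoromethyl group and no hydrogen; C9, C6 and C7 carry one hydrogen each. C1 is bonded to the carbonyl carbon and C7 to the ring oxygen. Written with localised bonds, the ring has double bonds at C1-C9 and C6-C7, with C9-C6 single between them, so the four carbons C1, C9, C6 and C7 are the diene, and C1 and C7 are its ends.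

The alkyne is `C[C:3]#[C:2]OC`. C2 and C3 are joined by the triple bond, C2 carries the methoxy group through its oxygen, and C3 carries the methyl group. Neither alkyne carbon has a hydrogen.

The pairing of the ends: C1 bonds to C3, the carbon with the methyl group, and C7 bonds to C2, the carbon with the methoxy group. C1-C9 drops to a single bond, C6-C7 drops to a single bond, C9-C6 rises to a double bond, and the triple bond C3-C2 drops to a double bond.

The product is `CO[C:2]1=[C:3](C)[C@@:1]2(C(F)(F)F)[CH:9]=[CH:6][C@@H:7]1OC2=O`, a bicycle. Its new six-membered ring runs C1, C3, C2, C7, C6, C9 and has the double bonds C3-C2 and C9-C6, while the lactone link of carbonyl carbon and ring oxygen spans C1 and C7 as a two-atom bridge. C1 now bears the trifluoromethyl group, the carbonyl carbon, C3 and C9; C7 bears its hydrogen, the ring oxygen, C2 and C6.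

In this class two molecules meet at the saddle point; level, geometries and harmonic frequencies: B3LYP-D3(BJ)/def2-SVP; ideal gases, 298.15 K, 1 atm each; barriers count from the separated molecules. The Gibbs free energy of activation is the electronic barrier plus the changes in zero-point energy and thermal enthalpy, plus the entropy term, which is minus the temperature times the change in entropy. In electronic energy 15.8 kcal/mol, in free energy 30.7 kcal/mol: this reaction's correction comes to +14.9 kcal/mol. Two molecules become one unit at the saddle point, so free motion turns into vibration: the entropy term alone comes to +15.1 kcal/mol. 157 reactions of the class are counted: their median correction is +13.5 kcal/mol, and four of five run from +12.4 kcal/mol to +14.8 kcal/mol; here it lies over that range. Among these reactions a correction of +13.5 kcal/mol brought the electronic barrier to the one in free energy, within a margin of 1.3 kcal/mol, in at least four cases in five. For this reaction the sum is 29.3 kcal/mol, the computed barrier 30.7 kcal/mol: a gap of 1.4 kcal/mol, outside the margin. On the same geometries the more reliable ωB97M-V/def2-TZVP gives this step an electronic barrier of 23.6 kcal/mol.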